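`Clc1ccc([N:4]=[N+:2]=[N-:6])cc1.Fc1cc(F)cc([C:3]#[N:9])c1`

The bonds to be made are N4-C3 and N6-N9, and none is drawn as broken: `Clc1ccc([N:4]=[N+:2]=[N-:6])cc1.Fc1cc(F)cc([C:3]#[N:9])c1>>Fc1cc(F)cc(-[c:3]2[n:4](-c3ccc(Cl)cc3)[n:2][n:6][n:9]2)c1`. As drawn, from left to right, this step is a 1,3-dipolar cycloaddition of an organic azide to a cyano group. One molecule is an aryl azide, a chain of three nitrogen atoms in the order N4, N2, N6, with the formal positive charge on the middle atom N2 and the formal negative charge on the terminal atom N6. N4 is the end of the chain attached to a benzene ring, and that ring carries a chlorine atom para to N4. The other molecule is an aryl nitrile: C3 is triple-bonded to N9, and C3 is attached to a benzene ring with fluorine atoms on both positions meta to C3. The pairing of the ends is fixed by the drawing: N4, the substituted end of the azide, is joined to the cyano carbon C3, and N6, the bare end, is joined to the cyano nitrogen N9. What is new in the product is a five-membered ring of one carbon atom and four nitrogen atoms. The ring carbon C3 now bears the difluorophenyl group, N4 bears the chlorophenyl group, and N2, N6 and N9 carry no substituent. C3-N9, drawn triple in the nitrile, is now a ring bond, and the formal charges of the azide are gone. Counted from the separated molecules: electronic energies, gas phase, geometries from B3LYP-D3(BJ)/def2-SVP throughout. Between B3LYP-D3(BJ)/def2-SVP and ωB97M-V/def2-TZVP this step's barrier moves by +4.4 kcal/mol: from 21.1 kcal/mol to 25.5 kcal/mol. The moves of 31 steps computed alike in its class have the median +5.5 kcal/mol; eight of ten moves range from +4.8 kcal/mol to +8.6 kcal/mol: this step lies under the lower end of that span. For a next step of this class computed alike, add the class's median to its barrier at B3LYP-D3(BJ)/def2-SVP and allow 3.1 kcal/mol either way for the barrier at ωB97M-V/def2-TZVP: it held in eight of ten or more of these steps. This step's own barriers, 21.1 kcal/mol at B3LYP-D3(BJ)/def2-SVP and 25.5 kcal/mol at ωB97M-V/def2-TZVP, differ by 4.4 kcal/mol; after the median is added the sum, 26.6 kcal/mol, stands 1.1 kcal/mol away, within the allowance; that allowance is the span's longer side from the median: a step can lie beyond the end nearer the median and within the allowance. This step is one of the 31 steps counted.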